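`c1ccc([S@:9]([CH2:3][CH:2]=[CH2:8])=[O:4])nc1`

Three groups sit on the sulfur atom S9 of the reactant: the oxygen O4, a pyridyl ring attached through the carbon next to the ring nitrogen, and an allyl chain attached through C3. That chain runs from C3 to C2, and C2 carries the double bond to the terminal carbon C8. The step as drawn is `c1ccc([S@:9]([CH2:3][CH:2]=[CH2:8])=[O:4])nc1>>c1ccc([S:9][O:4][CH2:8][CH:2]=[CH2:3])nc1`. As drawn, from left to right, this step is a [2,3]-sigmatropic rearrangement of an allylic sulfoxide or selenoxide (the Mislow-Evans type). C8-O4 forms and C3-S9 breaks. In the drawing, C2-C3 rises to a double bond, C8-C2 drops to a single bond and S9-O4 drops to a single bond. In the product, the sulfur atom keeps the pyridyl ring and is bonded to O4, which carries the allyl chain through C8. The reacting atoms S9, C3, C2, C8 and O4 form a ring of five atoms at the transition state.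

From the structures one would expect a compact and well-organised transition state with little charge separation. The forecaster reasoned that the electron-withdrawing pyridyl ring should stabilise negative charge building on sulfur as C3-S9 loosens. It thought that the lone pair of the ring nitrogen might also interact weakly with O4. The forecaster judged that both effects should lower the barrier slightly. The forecaster reasoned that the strongly polarised sulfur-oxygen bond of the reactant should make it more stable than the product. It expected the weaker sulfur-oxygen single bond of the product to be offset only in part by the new oxygen-carbon bond. The forecaster thought that the pyridyl ring would do little to favour the product, and it concluded that the step should be uphill.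

For the energies, energies are given in electronic energy at ωB97M-V/def2-TZVP//B3LYP-D3(BJ)/def2-SVP in the gas phase, unless something else is named, and a barrier is counted from the reactant at its lowest located minimum. Counted in this way, the step has a barrier in electronic energy above the reactant at its lowest located minimum at ωB97M-V/def2-TZVP//B3LYP-D3(BJ)/def2-SVP in the gas phase that comes to 24.8 kcal/mol. As to the height of the saddle point, the blind forecast of 21.0 kcal/mol for the barrier in electronic energy above the reactant at its lowest located minimum at ωB97M-V/def2-TZVP//B3LYP-D3(BJ)/def2-SVP in the gas phase came out 3.8 kcal/mol too low.

A second starting point is the minimum in which the path itself begins. From there the calculation has a barrier in electronic energy above the minimum at the reactant end of the path at ωB97M-V/def2-TZVP//B3LYP-D3(BJ)/def2-SVP in the gas phase that comes to 24.1 kcal/mol.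

The same geometries can also be taken to other levels of theory. Side by side, the barrier in electronic energy above the reactant at its lowest located minimum in the gas phase, always with the saddle point and the minima on both sides as optimised at B3LYP-D3(BJ)/def2-SVP, comes to 12.1 kcal/mol at B3LYP-D3(BJ)/def2-SVP, 19.2 kcal/mol at M06-2X/6-31G(d), 18.6 kcal/mol at ωB97X-D/def2-SVP and 24.8 kcal/mol at ωB97M-V/def2-TZVP. Set against the level of the geometries, going from B3LYP-D3(BJ)/def2-SVP to M06-2X/6-31G(d)//B3LYP-D3(BJ)/def2-SVP, in electronic energy in the gas phase, raises the barrier, counted from the reactant at its lowest located minimum, by 7.1 kcal/mol. In the same comparison, going from B3LYP-D3(BJ)/def2-SVP to ωB97X-D/def2-SVP//B3LYP-D3(BJ)/def2-SVP, in electronic energy in the gas phase, raises the barrier, counted from the reactant at its lowest located minimum, by 6.5 kcal/mol.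

The step leads on to the product. The path has a 0.1 kcal/mol reaction energy in electronic energy between the minima at the two ends of the path at ωB97M-V/def2-TZVP//B3LYP-D3(BJ)/def2-SVP in the gas phase. The same path also has a -9.7 kcal/mol reaction energy in electronic energy between the minima at the two ends of the path at B3LYP-D3(BJ)/def2-SVP in the gas phase. The two sides have a 0.8 kcal/mol reaction energy in electronic energy between the separate, relaxed molecules of the two sides at ωB97M-V/def2-TZVP//B3LYP-D3(BJ)/def2-SVP in the gas phase. The blind forecast of 7.0 kcal/mol for the reaction energy in electronic energy between the separate, relaxed molecules of the two sides at ωB97M-V/def2-TZVP//B3LYP-D3(BJ)/def2-SVP in the gas phase came out 6.2 kcal/mol too high.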